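`[NH:1]([C@H:7]1[CH2:8][CH2:3][CH2:6][O:4][C@H:5]1[CH3:2])c1nc(-n2ccnc2C)c(c(C)n1)[N+]([O-])=O`

The part that moves is the saturated ring C7-C5-O4-C6-C3-C8 of this molecule: `[NH:1]([C@H:7]1[CH2:8][CH2:3][CH2:6][O:4][C@H:5]1[CH3:2])c1nc(-n2ccnc2C)c(c(C)n1)[N+]([O-])=O`. No bond forms or breaks: this is a tetrahydropyran ring moving out of its chair. In the chair, N1 on C7 is axial and C2 on C5 is equatorial. N1 links C7 to a pyrimidine ring that also bears a methyl group, a nitro group and a methylimidazole ring. Coordinates and energies were computed with OrbMol v2, a neural network potential.

The forecaster began with the ring alone, reasoning that reaching the top demanded the eclipsing of several torsions at once, at a cost a little under that of cyclohexane, as the oxygen carries no hydrogens and its torsions pay less. It then turned to N1, which starts axial on C7 and meets the axial hydrogen on C3 on one side and only the lone pairs of O4 on the other, a contact it judged small but real. Leaving the chair relieved part of that contact, it reasoned, and the pyrimidinyl amino group could rotate away from the ring, which lowered both the top and the end point slightly. Next it weighed C2, equatorial on C5 beside the ring oxygen and gauche to N1, and thought that the path opened the C7-C5 torsion somewhat. That gain, it judged, was partly offset as the methyl group lost its clean equatorial place. The nitro and imidazole groups, it decided, simply rode along with small electrostatic effects. It therefore committed to a barrier slightly under that of the parent ring and an end point a little below the parent's.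

The potential was built to copy ωB97M-V in def2-TZVPD. From the chair the ring goes over to a twist-boat. The scale is gas-phase electronic energy, from the starting minimum, where nothing else is named. The climb from the chair to the top takes a barrier of 10.3 kcal/mol in electronic energy. The path was traced from a single starting conformer. On the barrier in electronic energy the forecaster offered 9.8 kcal/mol, which is 0.5 kcal/mol too low. The same climb carries a barrier of 10.0 kcal/mol in free energy at 298 K, low modes after Grimme. The top also stands behind a barrier of 3.9 kcal/mol in electronic energy for the way back. The second minimum sits 6.4 kcal/mol above the first in electronic energy. On the end minus the start in electronic energy the forecaster named 4.6 kcal/mol, which is 1.8 kcal/mol too low. In free energy at 298 K the end lies at 6.3 kcal/mol against the start. The total pucker of the ring reads 0.59 Å at the top, against 0.58 Å in the chair and 0.75 Å in the twist-boat. The other chair lies beyond this step and was left out. Whether this chair is the lower of the two was not computed.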